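In `C[C:5]([O:9][CH2:1][C:6](c1ccco1)=[CH2:8])=[S:2]>>C[C:5](=[O:9])[S:2][CH2:8][C:6](c1ccco1)=[CH2:1]`, S2-C8 forms. O9-C1 breaks. As drawn, from left to right, this step is a [3,3] rearrangement of an O-allylic thiono compound to the S-allylic thiolo compound, drawn as one step. The reactant `[CH2:8]=[C:6]([CH2:1][O:9][C:5](C)=[S:2])c1ccco1` is built around C5, which carries a methyl group, a double bond to S2 and a single bond to O9. O9 is joined to the methylene carbon C1, and C1 is joined to C6. C6 bears a furan ring, attached through the ring carbon next to the ring oxygen, and a double bond to the methylene carbon C8. C1 and C8 each carry two hydrogens and no other substituent. The product is `[CH2:1]=[C:6]([CH2:8][S:2][C:5](C)=[O:9])c1ccco1`, in which S2 links C5 to C8. Between the two drawings, C5-O9 rises to a double bond and S2-C5 drops to a single bond. On the other side of the ring of reacting atoms, C1-C6 rises to a double bond and C6-C8 drops to a single bond. At the saddle point the reacting atoms form a ring of six atoms, in a chair. Nothing was optimised in a solvent model: the gas-phase geometries are kept, and the energy in such a model is computed on them as they are; the zero of every barrier is the reactant at its lowest located minimum; every barrier here is an electronic energy at B3LYP-D3(BJ)/def2-SVP. For this step the calculation gives a barrier of 30.7 kcal/mol in the gas phase and of 28.9 kcal/mol in a conductor-like polarizable continuum model of acetonitrile; the shift with the change of medium is -1.8 kcal/mol. With 367 steps of this class counted, the median of the shifts is -1.6 kcal/mol, and -2.5 kcal/mol to -0.5 kcal/mol is the span of eight in ten; this step is one of the counted; it lies within that span. For a further step that belongs to this class, its barrier in the gas phase less 1.6 kcal/mol stands for the one in the conductor-like model of acetonitrile; the margin that goes with the estimate is 1.1 kcal/mol, the span's greatest distance from the median; no error of a continuum model is in that margin, only the spread of the shift; with 1.1 kcal/mol of margin on 1.6 kcal/mol, eight cases of ten share the sign of the shift, while its size runs from -2.5 kcal/mol to -0.5 kcal/mol. This step's barrier by the rule is 30.7 kcal/mol less 1.6 kcal/mol, which is 29.1 kcal/mol, and the calculation in the conductor-like model of acetonitrile has 28.9 kcal/mol; the two lie 0.2 kcal/mol apart, inside the margin; the barrier in the gas phase, left as it is, lies 1.8 kcal/mol from the value computed in the conductor-like model of acetonitrile.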